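`N(=C(\C1C[C@@H](N(N=1)c1ccc(Cl)cc1)c1ccccc1)NC)/S(=O)(=O)[N:7]1[CH2:6][CH2:4][CH:3]([F:2])[CH2:1][CH2:5]1`

The ring C5-C1-C3-C4-C6-N7 is the part that moves, and it answers your question of what folds in this molecule: `N(=C(\C1C[C@@H](N(N=1)c1ccc(Cl)cc1)c1ccccc1)NC)/S(=O)(=O)[N:7]1[CH2:6][CH2:4][CH:3]([F:2])[CH2:1][CH2:5]1`. The motion is a piperidine ring passing out of its chair. Read the drawing outward from that ring. N7 is bonded to C5, C6 and a sulfonyl group, and the sulfur of that group leads through another nitrogen to a carbon bearing a methylamino group and a pyrazoline ring. That pyrazoline ring carries a chlorophenyl group on one nitrogen and a phenyl group on its stereocentre. All of this hangs from N7 alone. Across the ring from N7, C3 holds F2, with C1 and C4 beside it, while C5 and C6 flank N7. Only hydrogens fill the other places on C1, C4, C5 and C6. The source of both energies and geometries is OrbMol v2 (a neural network potential). Keep your eye on the ring atoms as we go, and let the drawing pose its open questions. Which way does F2 stand on C3? Into what shape does the ring fold? How deep is the pucker along the path? Does N7 change its geometry on the way? What does the journey cost? Take them in turn. In the chair, F2 on C3 is axial. The path starts from this chair, which need not be the lower one. A chair stands at the start and a boat-like form at the end. At the transition state the total pucker of the ring comes to 0.54 Å; it is 0.53 Å in the chair and 0.73 Å in the boat-like form. The angle sum at N7 is about 345° in the chair, 340° at the saddle and about 345° in the boat-like form. The potential mimics ωB97M-V with def2-TZVPD. That leaves the cost, your last question. The zero is the starting minimum, in gas-phase electronic energy. The ring makes a climb of 9.8 kcal/mol to the saddle point. The path was traced from a single starting conformer. The boat-like form then faces a barrier of 3.7 kcal/mol for the way back. Counted from the start, the final form is 6.1 kcal/mol higher. The other chair lies beyond this step and was left out.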